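`[H]/N=[C:6](\[N:2]=[CH:8]\C)[NH:1]N`

Four atoms carry the whole change: N1, C6, N2 and C8, and at the saddle point the reacting atoms form a ring of four. The reaction is `[H]/N=[C:6](\[N:2]=[CH:8]\C)[NH:1]N>>[H]/N=[C:6]1\[N-:2][C@@H:8](C)[N@@H+:1]1N`.

What do the drawn structures say about the starting point? In `[H]/N=[C:6](\[N:2]=[CH:8]\C)[NH:1]N` the carbon C6 holds three nitrogen atoms: an imine nitrogen outside the reacting set, the amine nitrogen N1, which bears a hydrogen and an amino group, and N2. N2 in turn is drawn with a double bond to C8, and C8 bears a hydrogen and a methyl group. The chain N1, C6, N2, C8 is open, and its two ends are not bonded to each other.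

Which bond must be made? N1-C8 forms, and this is the only new bond of the step. As C8-N2 drops to a single bond in the drawing, N2 is left with a negative formal charge and N1, now with four bonds, takes a positive one. The product `[H]/N=[C:6]1\[N-:2][C@@H:8](C)[N@@H+:1]1N` contains both charges in a closed ring, and both C8 and N1 are drawn as stereocentres. No bond is broken outright.

Where do the structures behind the energies come from? What follows is electronic energy at B3LYP-D3(BJ)/def2-SVP in the gas phase wherever nothing else is named, with each barrier counted from the minimum at the reactant end of the path. On that footing the closure has a barrier of 45.2 kcal/mol in electronic energy above the minimum at the reactant end of the path at B3LYP-D3(BJ)/def2-SVP in the gas phase.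

How high is the same climb when other levels are applied to these optimised structures? Taking away the correction term from the geometry's own level leaves a barrier of 45.8 kcal/mol in electronic energy above the minimum at the reactant end of the path at B3LYP/def2-SVP//B3LYP-D3(BJ)/def2-SVP in the gas phase. The next level in the series assigns to the closure a barrier of 46.0 kcal/mol in electronic energy above the minimum at the reactant end of the path at M06-2X/def2-TZVP//B3LYP-D3(BJ)/def2-SVP in the gas phase. The remaining level yields a barrier of 44.7 kcal/mol in electronic energy above the minimum at the reactant end of the path at ωB97M-V/def2-TZVP//B3LYP-D3(BJ)/def2-SVP in the gas phase.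

What does the charged ring cost relative to the open chain? At the geometry's own level the answer is a 38.5 kcal/mol reaction energy in electronic energy between the minima at the two ends of the path at B3LYP-D3(BJ)/def2-SVP in the gas phase. The uncorrected variant has a 39.6 kcal/mol reaction energy in electronic energy between the minima at the two ends of the path at B3LYP/def2-SVP//B3LYP-D3(BJ)/def2-SVP in the gas phase. Then come a 35.8 kcal/mol reaction energy in electronic energy between the minima at the two ends of the path at M06-2X/def2-TZVP//B3LYP-D3(BJ)/def2-SVP in the gas phase and a 35.3 kcal/mol reaction energy in electronic energy between the minima at the two ends of the path at ωB97M-V/def2-TZVP//B3LYP-D3(BJ)/def2-SVP in the gas phase.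

How much does the barrier move against the geometry's own level, one level at a time? In electronic energy in the gas phase, the change from B3LYP-D3(BJ)/def2-SVP to B3LYP/def2-SVP//B3LYP-D3(BJ)/def2-SVP moves the barrier, counted from the minimum at the reactant end of the path, by 0.7 kcal/mol, which counts as about the same. In electronic energy in the gas phase, the change from B3LYP-D3(BJ)/def2-SVP to M06-2X/def2-TZVP//B3LYP-D3(BJ)/def2-SVP moves the barrier, counted from the minimum at the reactant end of the path, by 0.8 kcal/mol, which counts as about the same. In electronic energy in the gas phase, the change from B3LYP-D3(BJ)/def2-SVP to ωB97M-V/def2-TZVP//B3LYP-D3(BJ)/def2-SVP moves the barrier, counted from the minimum at the reactant end of the path, by 0.4 kcal/mol, which counts as about the same.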